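Bonds to make and break in `CC(C)[C:3](/[CH:4]=[C:2](/C)[O:5][SiH:1](C)C)=[O:9]>>CC(C)/[C:3](=[CH:4]/[C:2](C)=[O:5])[O:9][SiH:1](C)C`: O9-Si1 forms and O5-Si1 breaks. That is one new bond to silicon and one lost.

Reading the left side atom by atom: C3 carries the isopropyl group and is double-bonded to O9. C3 is joined to C4, a carbon with one hydrogen, and C4 is double-bonded to C2. C2 carries a methyl group and O5, and O5 holds Si1. Si1 has one hydrogen and two methyl groups, and all three stay on it from end to end.

On the right side Si1 is bound to O9, and O5 is the carbonyl oxygen on C2. The rest is bookkeeping of bond orders. C3-C4 rises to a double bond. C2-O5 rises to a double bond. O9-C3 drops to a single bond. C4-C2 drops to a single bond. So the double bonds shift along the chain O5, C2, C4, C3, O9, and silicon passes from one end of that chain to the other. Three carbons lie between the two oxygens.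

The drawn geometry of the double bonds is worth noting too. On the left, O5 and C3 stand on the same side of the C4-C2 double bond. On the right, O9 and C2 stand on the same side of the C3-C4 double bond.

Both ends have the same kind of unit: silicon on oxygen, that oxygen on a carbon of a carbon-carbon double bond, and a carbonyl group on the other carbon of that double bond. What tells them apart is the carbonyl carbon, which bears the isopropyl group on the left and the methyl group on the right. No carbon-carbon bond is made or broken anywhere.

How high is the saddle point between these two ends?

Energies are electronic, at B3LYP-D3(BJ)/def2-SVP; the barrier is counted from the minimum at the reactant end of the path; each number in a solvent rests on single points at the gas-phase geometries and is set against the gas phase; 0.5 kcal/mol or less counts as about the same. The calculation finds a barrier of 6.2 kcal/mol in the gas phase. With the conductor-like model, acetonitrile lowers the barrier by 0.8 kcal/mol; toluene lowers it by 0.4 kcal/mol: the second counts as about the same as in the gas phase. With SMD, acetonitrile lowers the barrier by 1.0 kcal/mol; toluene lowers it by 0.5 kcal/mol: the second counts as about the same as in the gas phase. The conductor-like model and SMD lie within 0.5 kcal/mol of each other in the barrier, for each solvent. By charge is meant the IAO charge. As drawn, Si1 is the silicon, O5 is the oxygen on C2, O9 is the oxygen on C3, and C4 stands between C2 and C3; O9-Si1 forms, O5-Si1 breaks, C3-C4 and C2-O5 rise to double bonds, and O9-C3 and C4-C2 drop to single bonds. Signs aside, the labelled atoms bear about as much charge at the transition state as at the reactant end of the path: within 0.10 e. Take the 8,461 steps computed alike whose labelled atoms bear about as much charge, signs aside, at the transition state, within 0.10 e: in every 100 of them acetonitrile in the conductor-like model lowers the barrier in 54, leaves it about the same in 33 and raises it in 13; this step is among the 54 with the lower barrier; in SMD acetonitrile lowers this step's barrier.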